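The first thought on seeing `C/[N+:8]([CH2-:2])=[CH:4]/C.C[C:3](C)=[CH:7]OC(F)(F)F>>C[N:8]1[CH2:2][C:3](C)(C)[C@H:7](OC(F)(F)F)[C@@H:4]1C` goes to the new ring. As drawn, from left to right, this step is a 1,3-dipolar cycloaddition of an azomethine ylide to an alkene. Partner A is `[CH2-:2]/[N+:8](C)=[CH:4]\C`, which bears C2, C4 and N8, and partner B is `C[C:3](C)=[CH:7]OC(F)(F)F`, which bears C3 and C7. Two bonds form, C4-C7 and C2-C3, and N8 ends up in a five-membered ring. C3 bears two methyl groups, C7 bears the trifluoromethoxy group through its oxygen, and C4 bears one methyl group.

The forecaster judged partner A electron-rich because it carried only alkyl groups. It thought partner B electron-rich as well. It expected the trifluoromethoxy group to temper the donation from the oxygen lone pair. The forecaster reasoned that this pairing should raise the barrier. The forecaster argued that C3 would be hard to approach as a future quaternary centre. It expected C7 to be the open end of the alkene, with the larger orbital coefficient. The forecaster expected C4-C7 to be the more advanced bond and C2-C3 to be the longer one. It reasoned that a strongly exothermic step should draw the saddle point toward the reactants. The forecaster concluded that the demand at C3 and the poor electronic match should make the transition state central. It guessed a figure for the barrier above the complex of the two partners on the same reasoning.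

The calculation now takes over. The saddle point belongs to the exo arrangement, with a ring of five reacting atoms. The optimised structure has a single imaginary frequency of 355i cm-1, and the path runs in one stage. Its geometry opens with C4-C7 measuring 2.51 Å at the transition state. The forecast of 2.16 Å for C4-C7 proved 0.35 Å too short. The other forming bond comes in with C2-C3 measuring 2.39 Å. The forecast of 2.38 Å for C2-C3 proved 0.01 Å too short, which counts as a hit. C4-C7 at the transition state, 2.51 Å, is longer than C2-C3, 2.39 Å. The forecast that C2-C3 would be the longer bond does not hold. The finished ring has C4-C7 measuring 1.55 Å at the product end of the path and C2-C3 measuring 1.56 Å.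

By bond order is meant the Wiberg bond order in the IAO basis, by charge the IAO charge, at B3LYP-D3(BJ)/def2-SVP. The saddle point carries a C4-C7 bond order of 0.25 at the transition state and a C2-C3 bond order of 0.28. Within the partners stand a C4-N8 bond order of 1.32, a C2-N8 bond order of 1.30 and a C7-C3 bond order of 1.55. At the transition state, C2-C3 and C4-C7 are about equally far along, with a synchronicity of 0.95 at the transition state. The two forming bonds have made 27% of their change in bond order on average at the transition state. The blind forecast that the transition state would be central does not hold: the saddle point is early.

The frontier orbitals of the separate partners come next. The gap from the HOMO of partner A to the LUMO of partner B at B3LYP-D3(BJ)/def2-SVP, 4.3 eV, is smaller than the gap from the HOMO of partner B to the LUMO of partner A at B3LYP-D3(BJ)/def2-SVP, 7.0 eV. As for the charges, partner A has given up 0.16 e of charge at the transition state, and partner B has taken up 0.16 e of charge at the transition state.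

Energies are the remaining matter. Unless the sentence names something else, read every energy as electronic energy at ωB97X-D/def2-TZVP on geometries from B3LYP-D3(BJ)/def2-SVP in the gas phase and every barrier as measured from the complex of the two partners. The electronic distortion energy of partner B at B3LYP-D3(BJ)/def2-SVP in the gas phase, 10.7 kcal/mol, is larger than that of partner A, 9.0 kcal/mol. Against that cost stands an electronic interaction energy of -18.7 kcal/mol between the two distorted partners at the transition state at B3LYP-D3(BJ)/def2-SVP in the gas phase. The step as a whole comes to a -58.2 kcal/mol reaction energy at ωB97X-D/def2-TZVP//B3LYP-D3(BJ)/def2-SVP in the gas phase, in electronic energy, between the minima at the two ends of the path.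

The height of the barrier closes the account. Level after level on the same structures (the saddle point and the minima on both sides, from B3LYP-D3(BJ)/def2-SVP), the barrier in electronic energy above the complex of the two partners in the gas phase reads 8.5 kcal/mol at B3LYP-D3(BJ)/def2-SVP, 7.9 kcal/mol at B3LYP-D3(BJ)/6-31G(d), 11.0 kcal/mol at M06-2X/def2-TZVP, 10.2 kcal/mol at ωB97X-D/def2-SVP and 12.9 kcal/mol at ωB97X-D/def2-TZVP. The blind forecast of 16.0 kcal/mol for the barrier in electronic energy above the complex of the two partners at ωB97X-D/def2-TZVP//B3LYP-D3(BJ)/def2-SVP in the gas phase proved 3.1 kcal/mol too high.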